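`C[C:7](=O)[O:6]/[CH:4]=[CH:9]\[C:5](c1ccc(Cl)cc1)=[O:1]>>C[C:7](=O)[O:1]/[C:5](c1ccc(Cl)cc1)=[CH:9]\[CH:4]=[O:6]`

`C[C:7](=O)[O:6]/[CH:4]=[CH:9]\[C:5](c1ccccn1)=[O:1]>>C[C:7](=O)[O:1]/[C:5](c1ccccn1)=[CH:9]\[CH:4]=[O:6]`

As drawn, from left to right, either reaction is a 1,5-shift of an acyl group between the two oxygens of an enol ester of a 1,3-dicarbonyl compound.

Same in both members: an acetyl group, with C7 as its carbonyl carbon, is bonded to O6. O6 is bonded to C4, C4 is double-bonded to C9, and C9 is joined to C5, a ketone carbon that carries O1. So each reactant is an enol ester with an aryl or pyridyl ketone at the other end of the chain.

Reading the drawing: O1-C7 forms and O6-C7 breaks, in both reactions alike. The acetyl group leaves O6 and ends up on O1. The chain between the two oxygens is redrawn as well: C5-C9 rises to a double bond, C4-O6 rises to a double bond, O1-C5 drops to a single bond, and C9-C4 drops to a single bond.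

The one group that differs is the ring on C5. In the 4-chlorophenyl member it is a benzene ring with chlorine opposite the point of attachment. In the 2-pyridyl member it is a pyridine ring attached through the carbon next to the ring nitrogen. The bond from the ring to C5 is drawn single on both sides. C5 itself is next to O1, the oxygen that gains the bond to C7. The chlorine and the ring nitrogen lie out on the ring, away from the reacting atoms.

Each product is again an enol ester: the acetyl group is on O1, C5 still carries the ring and is double-bonded to C9, and C4 with O6 is now an aldehyde.

A gap is called only where it is larger than 1.0 kcal/mol; a barrier means, for both members, the height above the reactant at its lowest located minimum; one set of geometries, from B3LYP-D3(BJ)/def2-SVP, serves both kinds of energy, and the harmonic frequencies come from there too; all barriers here come from one level, B3LYP-D3(BJ)/def2-SVP, in the gas phase; for the free energies every molecule counts as an ideal gas at 1 atm and 298.15 K.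

In electronic energy the calculation gives 13.3 kcal/mol for the 4-chlorophenyl member and 14.4 kcal/mol for the 2-pyridyl member, a gap of 1.1 kcal/mol with the 4-chlorophenyl member as the lower.

For the 4-chlorophenyl member the barrier in free energy is 15.3 kcal/mol, for the 2-pyridyl member it is 15.8 kcal/mol: the two lie 0.5 kcal/mol apart, too close to call.

With the change of the kind of energy the 4-chlorophenyl member's barrier moves by +2.0 kcal/mol and the 2-pyridyl member's by +1.4 kcal/mol; the gap between the two, counted as the 2-pyridyl member's barrier less the 4-chlorophenyl member's, changes from +1.1 kcal/mol to +0.5 kcal/mol, by 0.6 kcal/mol.

Over 311 counted pairs, made of 235 reactions of this class, a gap moves by 0.4 kcal/mol in the median where a barrier moves by 0.6 kcal/mol (sizes alone), and by 0.7 kcal/mol or less in eight pairs of ten; 175 of the pairs have a gap that is called in electronic energy: in free energy the order is kept in 148 of these, turned round in none and too close to call in 27; this pair is among those counted.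

Should a further pair of this class come up, carry the gap over from electronic energy to free energy unchanged and allow 0.7 kcal/mol, which covers eight cases of ten; a barrier by itself moves by 0.6 kcal/mol in the median, more than a gap (0.4 kcal/mol) but less than twice as far; these numbers leave aside how near the harmonic treatment comes to the truth.

This pair's own move of the gap, 0.6 kcal/mol, lies within the 0.7 kcal/mol that covers eight cases of ten; the 4-chlorophenyl member has the lower barrier in electronic energy; in free energy the two are too close to call.

How often such an estimate holds was counted on some computed cases of the class; for further cases it may hold less often.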